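I start with the groups on the reacting atoms, as drawn in `C1CC1[N+:4](=[CH2:8])[O-:6].C[C:3](C(F)(F)F)=[CH2:2]>>C[C@@:3]1(C(F)(F)F)[O:6][N:4](C2CC2)[CH2:8][CH2:2]1`. C3 carries a methyl group and a trifluoromethyl group. C2 is a bare methylene end. C8 is a methylene end too, double-bonded to N4. N4 holds the cyclopropyl group and a positive formal charge. O6 sits on N4 with the negative charge.

Two bonds form: C8-C2 and O6-C3. C8-N4 drops to a single bond. C2-C3 drops to a single bond as well. The atoms C3, O6, N4, C8 and C2 make up a ring of five atoms in the product. I commit to that reading.

The step drawn here, read from left to right, is a 1,3-dipolar cycloaddition of a nitrone to an alkene.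

What would a forecaster make of this from the drawing alone? The forecaster reasoned that the trifluoromethyl group would lower the frontier orbitals of the alkene and reduce the barrier. It reasoned that the substituents around C3 would raise the barrier again. The forecaster reasoned that trading two pi bonds for two sigma bonds should make the step clearly downhill. It expected the quaternary centre at C3 and the new ring to take back part of that gain.

Now I need a height, and I fix my terms first: energies are given in electronic energy at ωB97M-V/def2-TZVP//B3LYP-D3(BJ)/def2-SVP in the gas phase and a barrier is counted from the separated molecules, unless something else is named. The calculation puts the saddle point at an 11.5 kcal/mol barrier at ωB97M-V/def2-TZVP//B3LYP-D3(BJ)/def2-SVP in the gas phase, in electronic energy, above the separated molecules. Concerning the climb, the blind forecast of 16.0 kcal/mol for the barrier in electronic energy above the separated molecules at ωB97M-V/def2-TZVP//B3LYP-D3(BJ)/def2-SVP in the gas phase came out 4.5 kcal/mol too high.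

That is one number for one saddle point, so I walk through the kinds of energy. Zero-point energy comes next, with a 12.7 kcal/mol barrier at ωB97M-V/def2-TZVP//B3LYP-D3(BJ)/def2-SVP in the gas phase, in electronic energy with zero-point energy, above the separated molecules. Enthalpy brings a 12.2 kcal/mol barrier at ωB97M-V/def2-TZVP//B3LYP-D3(BJ)/def2-SVP in the gas phase, in enthalpy, above the separated molecules. Free energy brings a 26.0 kcal/mol barrier at ωB97M-V/def2-TZVP//B3LYP-D3(BJ)/def2-SVP in the gas phase, in free energy (harmonic, 1 atm), above the separated molecules.

Then the soft vibrations need a decision. Low modes after Grimme means that each vibration's entropy lies between that of a harmonic oscillator and that of a free rotor, the softer the vibration the closer to the rotor, while zero-point energy and enthalpy stay harmonic. With that treatment I get a 26.4 kcal/mol barrier at ωB97M-V/def2-TZVP//B3LYP-D3(BJ)/def2-SVP in the gas phase, in free energy (low modes after Grimme, 1 atm), above the separated molecules. The other standard state brings a 24.1 kcal/mol barrier at ωB97M-V/def2-TZVP//B3LYP-D3(BJ)/def2-SVP in the gas phase, in free energy (harmonic, 1 M), above the separated molecules and a 24.5 kcal/mol barrier at ωB97M-V/def2-TZVP//B3LYP-D3(BJ)/def2-SVP in the gas phase, in free energy (low modes after Grimme, 1 M), above the separated molecules.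

Now I keep the geometries and change the level. One set of structures, the saddle point and the minima on both sides as optimised at B3LYP-D3(BJ)/def2-SVP, gives a barrier in electronic energy above the separated molecules in the gas phase of 5.1 kcal/mol at B3LYP-D3(BJ)/def2-SVP, 4.7 kcal/mol at B3LYP-D3(BJ)/6-31G(d), 11.6 kcal/mol at B3LYP-D3(BJ)/def2-TZVP and 11.5 kcal/mol at ωB97M-V/def2-TZVP. I set two of these against the level that made the geometries. With B3LYP-D3(BJ)/def2-SVP as the reference, B3LYP-D3(BJ)/6-31G(d)//B3LYP-D3(BJ)/def2-SVP moves the barrier, counted from the separated molecules, by no more than 0.4 kcal/mol, in electronic energy in the gas phase: the two values count as about the same. Next, with B3LYP-D3(BJ)/def2-SVP as the reference, B3LYP-D3(BJ)/def2-TZVP//B3LYP-D3(BJ)/def2-SVP gives a barrier, counted from the separated molecules, that is 6.5 kcal/mol higher, in electronic energy in the gas phase.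

Continuum solvents come last. The barrier, counted from the separated molecules, rises by 2.1 kcal/mol on the way from the gas phase into a conductor-like polarizable continuum model of acetonitrile, at B3LYP-D3(BJ)/def2-SVP, in electronic energy, while the barrier, counted from the separated molecules, moves by 0.9 kcal/mol on the way from the gas phase into the SMD (solvation model based on density) continuum model of acetonitrile, at B3LYP-D3(BJ)/def2-SVP, in electronic energy: the two values count as about the same. The barrier, counted from the separated molecules, rises by 1.2 kcal/mol on the way from the gas phase into a conductor-like polarizable continuum model of toluene, at B3LYP-D3(BJ)/def2-SVP, in electronic energy, while the barrier, counted from the separated molecules, moves by 0.8 kcal/mol on the way from the gas phase into the SMD (solvation model based on density) continuum model of toluene, at B3LYP-D3(BJ)/def2-SVP, in electronic energy: the two values count as about the same.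

That leaves the place where the step leads. The blind forecast of -24.0 kcal/mol for the reaction energy in electronic energy between the separate, relaxed molecules of the two sides at ωB97M-V/def2-TZVP//B3LYP-D3(BJ)/def2-SVP in the gas phase came out 13.5 kcal/mol too high. The product side stands at a -37.5 kcal/mol reaction energy at ωB97M-V/def2-TZVP//B3LYP-D3(BJ)/def2-SVP in the gas phase, in electronic energy, between the separate, relaxed molecules of the two sides. The path itself has a -32.6 kcal/mol reaction energy at ωB97M-V/def2-TZVP//B3LYP-D3(BJ)/def2-SVP in the gas phase, in electronic energy, between the minima at the two ends of the path. A last figure is a -26.5 kcal/mol reaction energy at B3LYP-D3(BJ)/def2-SVP in the gas phase, in electronic energy, between the minima at the two ends of the path.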